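`C[CH:3]([N:1]=O)[O:7][C:4](N)=O`

Two bonds have to break, C3-N1 and C4-O7, and one bond, C4-N1, has to form. The starting molecule is `C[CH:3]([N:1]=O)[O:7][C:4](N)=O`. In it C3 carries a methyl group, the nitroso nitrogen N1 and the oxygen O7, and O7 is tied to the carbamoyl carbon C4.

What is left when these bonds have changed? C3 keeps O7, and C3-O7 rises to a double bond, which gives the aldehyde `C[CH:3]=[O:7]`. The carbamoyl carbon C4 now holds N1, which gives `N[C:4](=O)[N:1]=O`. The whole step reads `C[CH:3]([N:1]=O)[O:7][C:4](N)=O>>C[CH:3]=[O:7].N[C:4](=O)[N:1]=O`.

Which atoms take part at the saddle point? They are N1, C3, O7 and C4, and at the saddle point these reacting atoms form a ring of four atoms. The nitroso group passes from C3 to C4 across that ring while O7 lets go of C4.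

How high is the climb to such a ring? An energy needs its convention stated once: what follows is electronic energy at B3LYP-D3(BJ)/def2-SVP in the gas phase wherever nothing else is named, with each barrier counted from the minimum at the reactant end of the path. With that settled, the search for the saddle point yields a barrier of 46.3 kcal/mol in electronic energy above the minimum at the reactant end of the path at B3LYP-D3(BJ)/def2-SVP in the gas phase.

Where do the two fragments end up relative to the starting molecule? The calculation finds a reaction energy in electronic energy between the minima at the two ends of the path at B3LYP-D3(BJ)/def2-SVP in the gas phase that comes to 20.5 kcal/mol.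

What does the next level give when the structures are kept as they are? A single point on each of them yields a barrier of 53.6 kcal/mol in electronic energy above the minimum at the reactant end of the path at M06-2X/def2-TZVP//B3LYP-D3(BJ)/def2-SVP in the gas phase. Set against the starting value, in electronic energy in the gas phase, the change from B3LYP-D3(BJ)/def2-SVP to M06-2X/def2-TZVP//B3LYP-D3(BJ)/def2-SVP raises the barrier, counted from the minimum at the reactant end of the path, by 7.4 kcal/mol. For the two ends of the path this level has a reaction energy in electronic energy between the minima at the two ends of the path at M06-2X/def2-TZVP//B3LYP-D3(BJ)/def2-SVP in the gas phase that comes to 24.1 kcal/mol.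

And the third level? Here the same structures carry a barrier of 51.4 kcal/mol in electronic energy above the minimum at the reactant end of the path at ωB97M-V/def2-TZVP//B3LYP-D3(BJ)/def2-SVP in the gas phase, and the products come with a reaction energy in electronic energy between the minima at the two ends of the path at ωB97M-V/def2-TZVP//B3LYP-D3(BJ)/def2-SVP in the gas phase that comes to 22.4 kcal/mol. As for the shift, in electronic energy in the gas phase, the change from B3LYP-D3(BJ)/def2-SVP to ωB97M-V/def2-TZVP//B3LYP-D3(BJ)/def2-SVP raises the barrier, counted from the minimum at the reactant end of the path, by 5.2 kcal/mol.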